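The tert-butyl member: `CC(C)(C)[C:9](=[CH2:5])[CH-:2][N+:4](C)=[CH2:6]>>CC(C)(C)[C:9]1=[CH:2][N:4](C)[CH2:6][CH2:5]1`

The tert-butoxy member: `CC(C)(C)O[C:9](=[CH2:5])[CH-:2][N+:4](C)=[CH2:6]>>CC(C)(C)O[C:9]1=[CH:2][N:4](C)[CH2:6][CH2:5]1`

One class holds both reactions shown: taken from left to right as drawn, either one is a 1,5-electrocyclisation of a C-vinyl azomethine ylide.

Both members share the same chain of reacting atoms and the same change of bonds. On the left-hand side of each, the methylene carbon C5 is doubly bonded to C9, and C9 is singly bonded to C2. C2 bears a formal negative charge and is bonded to N4, which bears a formal positive charge, a methyl group and a double bond to the methylene carbon C6. The right-hand side of each is a neutral five-membered ring of one nitrogen and four carbons. The new bond C6-C5 closes this ring. C9-C5 drops to a single bond, N4-C6 drops to a single bond, and C2-C9 rises to a double bond. The formal charges on C2 and N4 are gone. The one changed group stands on C9: the tert-butyl member has a tert-butyl group there, joined through its quaternary carbon, and the tert-butoxy member has a tert-butoxy group, joined through its oxygen. C9 is itself an atom whose bonds change, and the group sits on it on both sides.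

The four reaction energies are electronic energies, computed at B3LYP-D3(BJ)/def2-SVP; for both members the reaction energy is taken between the reactant and the product, each at its lowest located minimum, right-hand side less left-hand side; which member has the lower, that is the more negative, reaction energy is said only for differences above 1.0 kcal/mol; reactants and products keep their gas-phase structures, and the solvent model is applied to these in a single-point calculation.

The tert-butyl member's reaction energy in the gas phase amounts to -41.7 kcal/mol, the tert-butoxy member's to -35.6 kcal/mol; the difference comes to 6.1 kcal/mol, and the lower value belongs to the tert-butyl member.

Taken in a conductor-like polarizable continuum model of acetonitrile, the reaction energy is -39.6 kcal/mol in the tert-butyl member's case and -33.6 kcal/mol in the tert-butoxy member's, so that the tert-butyl member lies 6.0 kcal/mol lower.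

Subtracting the tert-butyl member's reaction energy from the tert-butoxy member's gives the energy of a formal exchange: the tert-butoxy member's reaction forwards, the tert-butyl member's backwards.

The shifts from the gas phase to the conductor-like model of acetonitrile are +2.1 kcal/mol (the tert-butyl member) and +2.0 kcal/mol (the tert-butoxy member): the difference goes from +6.1 kcal/mol to +6.0 kcal/mol, a change of 0.1 kcal/mol.

For 122 pairs from 78 reactions of the class, this change of medium shifts a reaction energy by 1.8 kcal/mol and the difference within a pair by 0.7 kcal/mol, median sizes; in eight pairs out of ten the difference changes by at most 1.5 kcal/mol; of 107 pairs with a lower member in the gas phase, that member is still the lower in the conductor-like model of acetonitrile in 93, the other one in 1, and the call is too close in 13; this pair was itself counted.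

If the pair is a new one of this class, no correction is applied: the difference in the gas phase is taken over in the conductor-like model of acetonitrile, and eight times out of ten that misses by 1.5 kcal/mol or less; the lower member stays the lower in 93 of 107 pairs that can be ranked; single reaction energies are shifted at least twice as much, 1.8 kcal/mol against 0.7 kcal/mol in the median; agreement between the two settings is counted; the accuracy of the continuum model is a separate matter.

This pair's own difference changes by 0.1 kcal/mol between the two settings, within the rule's 1.5 kcal/mol; the ranking is the same both times: the tert-butyl member lies lower in the gas phase and in the conductor-like model of acetonitrile.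

How often such an estimate holds was counted on some computed cases of the class; for further cases it may hold less often.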